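Question: how high is the barrier of `CO[c:4]1[cH:7][cH:1]o[cH:2]1.CCOC[CH:3]=[O:6]>>CCOC[C@H:3]1[C@H:1]2O[C@H:2]([C:4](OC)=[CH:7]2)[O:6]1`, and from where is it counted?

The five-membered ring of the first partner carries a methoxy group on C4, and C4 is bonded to C2 and C7. The ring oxygen joins C1 and C2. The second partner is an aldehyde whose carbonyl carbon C3 bears an ethoxymethyl group. Two bonds form: C1-C3 forms and C2-O6 forms. C1-C7 drops to a single bond, C4-C2 drops to a single bond, C7-C4 rises to a double bond and C3-O6 drops to a single bond. The reacting atoms form a ring of six atoms at the exo transition state.

The step drawn here, read from left to right, is a hetero-Diels-Alder reaction of a diene with a heterodienophile.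

The forecaster reasoned that breaking the stabilisation of the ring and the strong carbonyl pi bond would cost a good deal. It reasoned that the two new sigma bonds would repay that cost only in part. The forecaster inferred a real climb from this, and it expected the reaction to end slightly downhill.

Throughout, energies are given in electronic energy at ωB97M-V/def2-TZVP//B3LYP-D3(BJ)/def2-SVP in the gas phase and a barrier is counted from the separated molecules, unless something else is named. The calculation arrives at a 23.3 kcal/mol barrier at ωB97M-V/def2-TZVP//B3LYP-D3(BJ)/def2-SVP in the gas phase, in electronic energy, above the separated molecules. The blind forecast of 25.0 kcal/mol for the barrier in electronic energy above the separated molecules at ωB97M-V/def2-TZVP//B3LYP-D3(BJ)/def2-SVP in the gas phase was 1.7 kcal/mol too high, which counts as a hit.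

What does this number become in other kinds of energy? The first step brings a 25.5 kcal/mol barrier at ωB97M-V/def2-TZVP//B3LYP-D3(BJ)/def2-SVP in the gas phase, in electronic energy with zero-point energy, above the separated molecules. The enthalpy of activation is the heat content of the transition state minus that of the reactants, with vibrational and thermal terms included. For this kind of energy the calculation has a 24.6 kcal/mol barrier at ωB97M-V/def2-TZVP//B3LYP-D3(BJ)/def2-SVP in the gas phase, in enthalpy, above the separated molecules. Free energy brings a 38.9 kcal/mol barrier at ωB97M-V/def2-TZVP//B3LYP-D3(BJ)/def2-SVP in the gas phase, in free energy (harmonic, 1 atm), above the separated molecules. The low modes after Grimme give a 39.7 kcal/mol barrier at ωB97M-V/def2-TZVP//B3LYP-D3(BJ)/def2-SVP in the gas phase, in free energy (low modes after Grimme, 1 atm), above the separated molecules. The other standard state brings a 37.0 kcal/mol barrier at ωB97M-V/def2-TZVP//B3LYP-D3(BJ)/def2-SVP in the gas phase, in free energy (harmonic, 1 M), above the separated molecules, and the low modes then give a 37.8 kcal/mol barrier at ωB97M-V/def2-TZVP//B3LYP-D3(BJ)/def2-SVP in the gas phase, in free energy (low modes after Grimme, 1 M), above the separated molecules.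

A second starting point is the complex that the two partners form. From that minimum the climb comes out as a 27.0 kcal/mol barrier at ωB97M-V/def2-TZVP//B3LYP-D3(BJ)/def2-SVP in the gas phase, in electronic energy, above the complex of the two partners. The same saddle point also has a 31.6 kcal/mol barrier at ωB97M-V/def2-TZVP//B3LYP-D3(BJ)/def2-SVP in the gas phase, in free energy (harmonic, 1 M), above the complex of the two partners.

Where does the step lead? The path has a 2.2 kcal/mol reaction energy at ωB97M-V/def2-TZVP//B3LYP-D3(BJ)/def2-SVP in the gas phase, in electronic energy, between the minima at the two ends of the path. It also has an 8.0 kcal/mol reaction energy at B3LYP-D3(BJ)/def2-SVP in the gas phase, in electronic energy, between the minima at the two ends of the path. The two sides have a -5.4 kcal/mol reaction energy at ωB97M-V/def2-TZVP//B3LYP-D3(BJ)/def2-SVP in the gas phase, in electronic energy, between the separate, relaxed molecules of the two sides. As for this last number, the blind forecast of -7.0 kcal/mol for the reaction energy in electronic energy between the separate, relaxed molecules of the two sides at ωB97M-V/def2-TZVP//B3LYP-D3(BJ)/def2-SVP in the gas phase was 1.6 kcal/mol too low, which counts as a hit.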